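On the left of `C1CC1[C:2]1=[CH:6][CH:5]=[CH:7][C@@H:9]1[SiH3:1]>>C1CC1[C@:2]1([SiH3:1])[CH:9]=[CH:7][CH:5]=[CH:6]1`, a silyl group sits on C9, a ring carbon that also carries one hydrogen, and a cyclopropyl group sits on the neighbouring ring carbon C2. As drawn, from left to right, this step is a [1,5]-sigmatropic shift of a silyl group around a cyclopentadiene ring.

The ring has five carbons, in the order C2, C6, C5, C7, C9. The reactant has two double bonds in that ring, C2-C6 and C5-C7, joined through the single bond C6-C5. C9 is the one ring carbon with four single bonds: to silicon, to hydrogen, to C2 and to C7, and it is drawn as a stereocentre. C2 is a double-bonded carbon and carries no hydrogen: its three neighbours are C6, C9 and the attached carbon of the cyclopropyl group.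

One bond to silicon forms and one breaks: Si1-C2 forms and Si1-C9 breaks. In the ring, C2-C6 drops to a single bond, C5-C7 drops to a single bond, C9-C7 rises to a double bond and C6-C5 rises to a double bond. The cyclopropyl group takes part in none of these changes. Its three-membered ring is intact on both sides of the reaction as drawn.

New in the product is a ring carbon that bears two groups: C2 now holds both the silyl group and the cyclopropyl group, and C9 has hydrogen as its one substituent.

Gas phase, electronic energies, barriers from the reactant at its lowest located minimum; the geometries come from B3LYP-D3(BJ)/def2-SVP. 12.7 kcal/mol at M06-2X/def2-TZVP, 13.5 kcal/mol at ωB97M-V/def2-TZVP: this step's barrier moves by +0.8 kcal/mol between the two. Eight of ten of the 212 steps of its class computed alike show a move between +0.7 kcal/mol and +1.1 kcal/mol, with a median of +1.0 kcal/mol: this step lies inside that span. For a next step of this class computed alike: add the class's median to the barrier at M06-2X/def2-TZVP and allow for 0.3 kcal/mol: so near the sum came to the barrier at ωB97M-V/def2-TZVP in eight of ten or more of these steps. For this step the sum is 13.7 kcal/mol and the barrier at ωB97M-V/def2-TZVP 13.5 kcal/mol: 0.2 kcal/mol apart, within the allowance.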